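I begin with what is drawn: `C([C@@H]1[C@@H](O)C[C@@H](O1)n1c([nH]c(=O)c(/[CH:9]=[CH:3]/C(OC)=O)c1)=O)O.[CH:5]1C[CH:1]=[CH:6][CH:8]=1>>[C@H:5]12[C@H:3](C(=O)OC)[C@@H:9](c3c(=O)[nH]c(=O)n([C@H]4C[C@H](O)[C@@H](CO)O4)c3)[C@H:1]([CH:6]=[CH:8]1)C2`. On the left stand two molecules. C3 carries the ester group and C9 carries a ring with two nitrogens and two carbonyl groups, and C3 and C9 are joined by a double bond. The second molecule is a ring of five carbons. Its four reacting carbons run C1, C6, C8, C5, with double bonds at C1-C6 and C8-C5. C1 and C5 are also joined through a methylene group. On the right, C9-C1 and C3-C5 are new bonds. C3-C9 falls to a single bond, C1-C6 and C8-C5 drop to single bonds, and C6-C8 becomes double. I commit to that reading.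

The drawing shows a Diels-Alder reaction.

Now the forecast, before any number. The forecaster was shown the drawings, the bonds that change, the method and what was asked, but no number. The forecaster reasoned that the ester group was the main acceptor and would place the electrophilic character on C9. It judged the ring on C9 a weaker influence. It reasoned that the ring nitrogen would push electron density toward the ester group and would keep the same polarization. C9-C1 was therefore expected to run ahead of C3-C5. The forecaster thought the substituent on C9 would limit that difference. It should resist close approach and should stabilize developing character at that carbon. For the barrier, the forecaster argued that contact between the diene and the flat ring would be lost or changed at the transition state, and that this would enlarge the barrier. It expected the second substituent on the alkene to add cost and the donor push to weaken activation slightly. The forecaster concluded with one value for the barrier and one length for each new bond.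

I turn to the calculation. Geometries and energies were obtained with OrbMol v2, which is a neural network potential. The potential was trained to match ωB97M-V/def2-TZVPD. A small network taught on similar steps at the potential's target DFT level corrected geometries and energies alike. Barriers are counted from the complex of both partners, as gas-phase electronic energy.

Energy comes next. Across the whole step I have a -21.0 kcal/mol reaction energy between the path's two minima. The climb comes out as a barrier of 19.0 kcal/mol. The blind guess of 19.0 kcal/mol for the barrier is exactly the calculated value. The start is one located arrangement of the partners, in one conformer, which need not be the lowest.

Now the bonds. Wiberg bond orders and charges come from GFN2-xTB. On the alkene I find C3-C9 with a bond order of 1.41 at the saddle point. In the diene unit I read C1-C6 with a bond order of 1.43, C6-C8 with a bond order of 1.41 and C8-C5 with a bond order of 1.48. The new bonds carry C9-C1 with a bond order of 0.37 and C3-C5 with a bond order of 0.28.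

Distances are what I still owe. In the product I have C9-C1 of length 1.57 Å in the path's last minimum and C3-C5 measuring 1.57 Å at the path's product end. The saddle point shows C9-C1 measuring 2.11 Å. The forecast of 2.15 Å for C9-C1 is 0.04 Å longer than the calculated value. For the other new bond I have C3-C5 of length 2.29 Å at the saddle. The guess of 2.33 Å for C3-C5 is 0.04 Å longer than the calculated value. The carbonyl group on the alkene lies under the diene (endo), and the other approach is not told here.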